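Which groups sit at the reacting atoms in `C=[C:2]=[CH:3][CH:1](N)[CH2:8][CH3:5]>>C=[CH:2]/[CH:3]=[CH:1]\N.[CH2:5]=[CH2:8]`? An amino group and one hydrogen sit on C1, which stands between C3 of an allene unit and C8 of an ethyl group. This step is classed by the bonds that change in it: a carbon-hydrogen bond forms, a carbon-carbon bond breaks, a carbon-hydrogen bond breaks, two carbon-carbon single bonds become double bonds and a carbon-carbon double bond becomes a single bond; the other members are steps that start from one molecule, taken from two public data sets and computed anew, that share this pattern. Membership goes by the changing bonds and by which of them share an atom, not by what else the molecule bears; the largest member has 10 non-hydrogen atoms.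

What do you have on the left? One open-chain amine, `C=[C:2]=[CH:3][CH:1](N)[CH2:8][CH3:5]`. Its C2 is the central carbon of the allene: it bears no hydrogen and is double-bonded to C3 and to a terminal methylene. C3 bears one hydrogen and links the allene to C1. In the ethyl group, C8 is the methylene carbon and C5 the methyl carbon, and H5 is one of the three hydrogens on C5.

Now, which bonds change, and between which atoms? C2-H5 forms, C5-H5 breaks and C1-C8 breaks. C8-C5 rises to a double bond, C1-C3 rises to a double bond, and C3-C2 drops to a single bond. Where does the ring come in? At the saddle point, C2, C3, C1, C8, C5 and H5 form a ring of six atoms.

And what is new on the right? C5 and C8 make up ethylene, `[CH2:5]=[CH2:8]`. The other product, `C=[CH:2]/[CH:3]=[CH:1]\N`, is an amino diene whose C2 now bears the former H5 and whose C1 now bears the amino group, one hydrogen and C3.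

In this class one molecule passes through the saddle point; level, geometries and harmonic frequencies: B3LYP-D3(BJ)/def2-SVP; an ideal gas, 298.15 K, 1 atm; barriers count from the minimum at the reactant end of the path. Three terms lead from the electronic barrier to the free energy of activation: zero-point energy, thermal enthalpy, and minus the temperature times the entropy, each as a change. This step's barrier is 51.5 kcal/mol in electronic energy and 47.6 kcal/mol in free energy: a correction of -3.9 kcal/mol. 41 steps counted for the class: a median correction of -3.9 kcal/mol, four in five between -5.4 kcal/mol and -2.7 kcal/mol; this step's correction lies inside that range. The rule to carry over: electronic barrier less 3.9 kcal/mol gives the barrier in free energy, within 1.5 kcal/mol for at least four in five counted steps. Checked on this step itself: 47.6 kcal/mol from the rule, 47.6 kcal/mol from the calculation, a distance of 0.0 kcal/mol, inside the margin. On the same geometries the more reliable ωB97M-V/def2-TZVP gives this step an electronic barrier of 58.6 kcal/mol.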